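The 4-methoxyphenyl member: `COc1ccc([N+:8]([CH-:5][C:9](C)=[CH2:4])=[CH2:3])cc1>>COc1ccc([N:8]2[CH:5]=[C:9](C)[CH2:4][CH2:3]2)cc1`. The pentafluorophenyl member: `C[C:9](=[CH2:4])[CH-:5][N+:8](c1c(F)c(F)c(F)c(F)c1F)=[CH2:3]>>C[C:9]1=[CH:5][N:8](c2c(F)c(F)c(F)c(F)c2F)[CH2:3][CH2:4]1`.

The two reactions shown share their class: either one, taken from left to right as drawn, is a 1,5-electrocyclisation of a C-vinyl azomethine ylide.

Same in both members: the chain of atoms C3, N8, C5, C9, C4, with a methyl group on C9. On the left-hand side each member is an open-chain ylide: N8 carries a formal positive charge and a double bond to the methylene end C3, C5 carries a formal negative charge and one hydrogen, and C9 holds a double bond to the methylene end C4. On the right-hand side each member is a neutral five-membered ring containing one nitrogen.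

The one new bond is C3-C4, which closes the ring. No bond on the drawing breaks. N8-C3 drops to a single bond, C9-C4 drops to a single bond, and C5-C9 rises to a double bond.

The one group changed is the aryl group on N8. In the 4-methoxyphenyl member it is a benzene ring with a methoxy group on the carbon opposite the one bonded to N8; in the pentafluorophenyl member it is a benzene ring with a fluorine on each of the five remaining carbons. On both sides the group sits on N8, itself an atom whose bonds change.

Either member's reaction energy is a difference between the reactant and the product, each at its lowest located minimum: right-hand side less left-hand side; structures are not part of the comparison: reactants and products are the gas-phase ones in both media; which member has the lower, that is the more negative, reaction energy is said only for differences above 1.0 kcal/mol; only the medium changes; the reaction energies stay electronic and at B3LYP-D3(BJ)/def2-SVP.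

In the gas phase the 4-methoxyphenyl member shows a reaction energy of -43.1 kcal/mol, the pentafluorophenyl member one of -48.2 kcal/mol; the two differ by 5.1 kcal/mol, with the pentafluorophenyl member the lower.

The 4-methoxyphenyl member has a reaction energy of -42.6 kcal/mol in a conductor-like polarizable continuum model of acetonitrile, the pentafluorophenyl member one of -46.7 kcal/mol: the pentafluorophenyl member is lower in reaction energy by 4.1 kcal/mol.

The difference, the pentafluorophenyl member's reaction energy less the 4-methoxyphenyl member's, is itself a reaction energy: that of a formal exchange, the pentafluorophenyl member's reaction run forwards and the 4-methoxyphenyl member's run backwards.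

The 4-methoxyphenyl member's reaction energy shifts by +0.5 kcal/mol between the gas phase and the conductor-like model of acetonitrile; the pentafluorophenyl member's shifts by +1.5 kcal/mol; the difference between the two changes by 1.0 kcal/mol, from -5.1 kcal/mol to -4.1 kcal/mol.

Within the class (122 counted pairs from 78 reactions), the median sizes are 1.8 kcal/mol for the shift of a reaction energy and 0.7 kcal/mol for the change of a difference; in eight pairs out of ten the change stays at 1.5 kcal/mol or less; ranking is possible in the gas phase for 107 pairs: in the conductor-like model of acetonitrile the ranking comes out the same in 93, opposite in 1, too close to call in 13; this pair was itself counted.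

On a further pair from this class, the difference in the gas phase serves as the estimate in the conductor-like model of acetonitrile, to within 1.5 kcal/mol eight times out of ten; the lower member stays the lower in 93 of 107 pairs that can be ranked; one reaction energy alone shifts by 1.8 kcal/mol in the median, at least double the 0.7 kcal/mol of a difference; the accuracy of the continuum model is not what these counts test.

The rule, applied to this pair, misses by 1.0 kcal/mol, within the 1.5 kcal/mol allowed; in the gas phase as in the conductor-like model of acetonitrile, the lower reaction energy belongs to the pentafluorophenyl member.

How often such an estimate holds was counted on some computed cases of the class; for further cases it may hold less often.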